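In the step `C[CH:3](C)[C@:5](C)(O)[CH:1]=O>>C[C:3](C)=[C:5](C)O.O=[CH2:1]`, one carbon of the reactant bears a formyl group, a hydroxyl group, a methyl group and an isopropyl group. The bonds that change in this step: a carbon-hydrogen bond forms, a carbon-carbon bond breaks, a carbon-hydrogen bond breaks and a carbon-carbon single bond becomes a double bond; the members of its class, steps that start from one molecule, drawn from two public data sets and recomputed here, share this pattern. Membership goes by the changing bonds and by which of them share an atom, not by what else the molecule bears; the largest member has 10 non-hydrogen atoms.

What is each reacting atom in the reactant `C[CH:3](C)[C@:5](C)(O)[CH:1]=O`? C5 is the quaternary carbon: it holds the hydroxyl group, a methyl group, C1 and C3. C1 is the aldehyde carbon, with its oxygen and one hydrogen. C3 is the tertiary carbon of the isopropyl group, with two methyl groups and H3.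

Which bonds change between these atoms? The C3-H3 bond breaks and the C1-H3 bond forms: H3 passes from C3 to C1. The C5-C1 bond breaks in the same step, and one molecule becomes two. At the saddle point C1, C3, C5 and H3 form a ring of four atoms.

What is new in the products? The C5-C3 bond rises to a double bond. The result is the enol `C[C:3](C)=[C:5](C)O`, in which C5 bears the hydroxyl group and a methyl group, and C3 bears two methyl groups. The second product, `O=[CH2:1]`, is formaldehyde: C1 bears its oxygen and two hydrogens, one of them the former H3.

Gas phase, electronic energies, barriers from the minimum at the reactant end of the path; the geometries come from B3LYP-D3(BJ)/def2-SVP. At M06-2X/def2-TZVP this step's barrier is 64.4 kcal/mol, at ωB97M-V/def2-TZVP 64.2 kcal/mol: a move by -0.2 kcal/mol. The class's own record, 309 steps computed alike: a median move of +0.2 kcal/mol, eight of ten from -1.6 kcal/mol to +1.3 kcal/mol: this step lies inside that span. In the median the class hardly moves, by +0.2 kcal/mol: what matters is the allowance; take the barrier at M06-2X/def2-TZVP of a next step computed alike and add the median of its class; the barrier at ωB97M-V/def2-TZVP should lie within 1.8 kcal/mol of that: eight of ten or more of the counted steps lay inside. With nothing added this step's barriers at M06-2X/def2-TZVP and at ωB97M-V/def2-TZVP lie 0.2 kcal/mol apart; adding the median gives 64.6 kcal/mol and leaves 0.4 kcal/mol: within the allowance; here the barrier at M06-2X/def2-TZVP taken as it is lies nearer than the sum. This step is one of the 309 steps counted.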